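Notes on this one, starting with what sits at the reacting atoms in `N#Cc1ccc(-c2ccc[c:2]([N:1]=[N+:9]=[N-:6])[n:5]2)cc1>>N#Cc1ccc(-c2ccc[c:2]3[n:1][n:9][n:6][n:5]23)cc1`. C2 is a carbon of a pyridine ring, and it carries the azide group through N1. N5 is the pyridine nitrogen, directly bonded to C2. On the other side of N5 stands the ring carbon that carries the aryl group, a phenyl ring with a cyano group para to the link between the two rings. So N5 has two carbon neighbours, one bearing the azide group and one bearing the aryl group, and N5 itself has no substituent. The three remaining pyridine carbons carry hydrogen alone. The azide chain runs N1, N9, N6: N1 sits on C2, N9 stands in the middle with the formal plus charge, and N6 stands at the end with the formal minus charge.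

As drawn, from left to right, this step is an azide-tetrazole ring closure.

Now the account of the step, read from the drawing. Walk from N6 along the chain through N9 and N1 to C2, then on to N5: the two ends are four bonds apart in the reactant. One new bond joins them: N5-N6 forms. As drawn, nothing breaks, and reactant and product are isomers, with every atom kept. C2-N1 starts as a single bond and gains double-bond character in the product. The product `N#Cc1ccc(-c2ccc[c:2]3[n:1][n:9][n:6][n:5]23)cc1` has a five-membered ring of one carbon and four nitrogens, fused to the six-membered ring. That new ring is made of C2, N1, N9, N6 and N5, and the old pyridine ring keeps its six atoms. The aryl group stays on its carbon, and the cyano group stays on the phenyl ring. Neither group appears among the bonds that change. The formal charges of the azide group are gone in the product, which is drawn as a neutral structure at every atom.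

How far a bond has come means the share that it has made of its change in Wiberg bond order between the path's two ends; energies are electronic, at B3LYP-D3(BJ)/def2-SVP, in the gas phase, counted from the minimum at the reactant end of the path. This step's barrier is 21.3 kcal/mol and its reaction energy +4.1 kcal/mol. At the saddle point N5-N6 measures 1.95 Å (bond order 0.48). At the saddle point the forming bond has come 39% of its way; its class, 382 steps computed alike, has a median of 36%, with eight of ten from 23% to 39%: this step lies at the upper edge of that span, within a point of its end. Halved at the median of their reaction energies, +0.9 kcal/mol, these steps show a median of 25% at the saddle points of the half with the lower reaction energies and of 38% in the other half: in this class the bonds have come less far at the saddle points of the steps with the lower reaction energies; this step is of the half with the higher reaction energies. Three classes computed alike, in the order of their median reaction energies, each with that median and with the median of how far the bonds have come at its saddle points: a 1,3-dipolar cycloaddition of a nitrone to an alkyne, 223 steps: -43.3 kcal/mol, 31%; a loss of carbon dioxide from a beta-lactone ([2+2] cycloreversion to an alkene), 142 steps: -14.7 kcal/mol, 59%; this step's class, 382 steps: +0.9 kcal/mol, 36%. On a next step of this step's class allow for 13 points to either side of the class's median: eight of ten or more of its steps lie within that; less far the lower that next step's reaction energy. At the more reliable ωB97M-V/def2-TZVP the median reaction energy for this step's class would be about -5 kcal/mol in place of +0.9 kcal/mol, so over half of the steps counted for it are downhill, not uphill.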